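`C/[CH:4]=[C:2](\N)[CH:1]=[C:6](N)N`

One bond has to be made: C6-C4 forms and joins the two ends of the four-carbon chain of `C/[CH:4]=[C:2](\N)[CH:1]=[C:6](N)N`. No bond breaks. The remaining changes are shifts of bond order along the chain. C6-C1 drops to a single bond. C2-C1 rises to a double bond. C2-C4 drops to a single bond. C6 carries two amino groups, C2 carries one, and C4 carries a methyl group and a hydrogen. C6 is joined to C1, C1 to C2 and C2 to C4, so the new bond closes a ring of four carbon atoms, and the product is `C[CH:4]1[C:6](N)(N)[CH:1]=[C:2]1N`. At the saddle point the reacting atoms C6, C1, C2 and C4 form a ring of four atoms.

The structures tell which bonds change; they carry no energy. How high is the saddle point above the open chain? What does the ring closure cost or give back between the two minima? And how much do these numbers move when the same structures are evaluated with other functionals and another basis set? For what comes next, the level is B3LYP-D3(BJ)/def2-SVP in the gas phase and the energies are given in electronic energy, unless something else is named; a barrier is counted from the minimum at the reactant end of the path. The saddle point and the minima on both sides were optimised there, and everything beyond that is a single point on those structures. For the ring closure the calculation gives a 42.6 kcal/mol barrier in electronic energy above the minimum at the reactant end of the path at B3LYP-D3(BJ)/def2-SVP in the gas phase. Between the open chain and the four-membered ring it gives a reaction energy of 17.7 kcal/mol in electronic energy between the minima at the two ends of the path at B3LYP-D3(BJ)/def2-SVP in the gas phase.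

One functional is now taken after another. The same functional without its correction term comes next, and the calculation gives a 43.6 kcal/mol barrier in electronic energy above the minimum at the reactant end of the path at B3LYP/def2-SVP//B3LYP-D3(BJ)/def2-SVP in the gas phase. Against the starting value, going from B3LYP-D3(BJ)/def2-SVP to B3LYP/def2-SVP//B3LYP-D3(BJ)/def2-SVP, in electronic energy in the gas phase, moves the barrier, counted from the minimum at the reactant end of the path, by 0.9 kcal/mol, which counts as about the same. The ring closure itself comes out with a reaction energy of 18.5 kcal/mol in electronic energy between the minima at the two ends of the path at B3LYP/def2-SVP//B3LYP-D3(BJ)/def2-SVP in the gas phase.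

The next functional comes with a different basis set, and the calculation gives a 44.7 kcal/mol barrier in electronic energy above the minimum at the reactant end of the path at M06-2X/def2-TZVP//B3LYP-D3(BJ)/def2-SVP in the gas phase. Here going from B3LYP-D3(BJ)/def2-SVP to M06-2X/def2-TZVP//B3LYP-D3(BJ)/def2-SVP, in electronic energy in the gas phase, raises the barrier, counted from the minimum at the reactant end of the path, by 2.0 kcal/mol. For the two minima the calculation gives a reaction energy of 15.1 kcal/mol in electronic energy between the minima at the two ends of the path at M06-2X/def2-TZVP//B3LYP-D3(BJ)/def2-SVP in the gas phase.

The remaining functional uses that same basis set, and the calculation gives a 43.2 kcal/mol barrier in electronic energy above the minimum at the reactant end of the path at ωB97M-V/def2-TZVP//B3LYP-D3(BJ)/def2-SVP in the gas phase. As for the shift, going from B3LYP-D3(BJ)/def2-SVP to ωB97M-V/def2-TZVP//B3LYP-D3(BJ)/def2-SVP, in electronic energy in the gas phase, moves the barrier, counted from the minimum at the reactant end of the path, by 0.6 kcal/mol, which counts as about the same. For the ring closure the calculation gives a reaction energy of 13.0 kcal/mol in electronic energy between the minima at the two ends of the path at ωB97M-V/def2-TZVP//B3LYP-D3(BJ)/def2-SVP in the gas phase.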